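`[H]/N=[C:4](O)\[N+:3](N)=[C-:5]\C`

At the saddle point the reacting atoms N3, C4 and C5 form a ring of three atoms, and all that changes happens inside it. In the reactant `[H]/N=[C:4](O)\[N+:3](N)=[C-:5]\C` the carbon C4, which carries a hydroxyl group and an imine nitrogen, is bonded to N3. N3 bears a formal positive charge, holds an amino group, and is drawn with a double bond to C5. C5 bears the formal negative charge and a methyl group. In the product `[H]/N=[C:4](O)\[C:5](C)=[N:3]\N` the same C4 sits on C5, and both formal charges are gone. N3 keeps its amino group and its double bond to C5. The whole step, `[H]/N=[C:4](O)\[N+:3](N)=[C-:5]\C>>[H]/N=[C:4](O)\[C:5](C)=[N:3]\N`, is thus the shift of one carbon substituent from N3 to the neighbouring C5. Two bonds change in it. C4-N3 breaks. C4-C5 forms.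

The saddle point and the minima on both sides of it were optimised at B3LYP-D3(BJ)/def2-SVP in the gas phase. The two other levels are single points on those geometries. How high is the barrier of this shift? How does its value respond when the level is exchanged? For all energies, barriers are counted from the minimum at the reactant end of the path; unless something else is named they are given in electronic energy, in the gas phase, at B3LYP-D3(BJ)/def2-SVP.

The shifts come before the values. As the calculation gives it, set against B3LYP-D3(BJ)/def2-SVP, M06-2X/def2-TZVP//B3LYP-D3(BJ)/def2-SVP moves the barrier, counted from the minimum at the reactant end of the path, by 0.9 kcal/mol, which counts as about the same, both in electronic energy in the gas phase. For the next level the calculation gives a corresponding statement: set against B3LYP-D3(BJ)/def2-SVP, ωB97M-V/def2-TZVP//B3LYP-D3(BJ)/def2-SVP moves the barrier, counted from the minimum at the reactant end of the path, by 0.4 kcal/mol, which counts as about the same, both in electronic energy in the gas phase.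

Now the barriers themselves, in the same order of levels. The calculation finds that, with the saddle point and the minima on both sides kept as optimised at B3LYP-D3(BJ)/def2-SVP, the barrier in electronic energy above the minimum at the reactant end of the path in the gas phase comes to 30.0 kcal/mol at B3LYP-D3(BJ)/def2-SVP, 29.0 kcal/mol at M06-2X/def2-TZVP and 30.3 kcal/mol at ωB97M-V/def2-TZVP.

What remains is the energy difference between the charged reactant and the uncharged product. At the level of the geometry the calculation gives a -47.2 kcal/mol reaction energy in electronic energy between the minima at the two ends of the path at B3LYP-D3(BJ)/def2-SVP in the gas phase. The second level yields a -45.9 kcal/mol reaction energy in electronic energy between the minima at the two ends of the path at M06-2X/def2-TZVP//B3LYP-D3(BJ)/def2-SVP in the gas phase. From the third level the calculation obtains a -44.8 kcal/mol reaction energy in electronic energy between the minima at the two ends of the path at ωB97M-V/def2-TZVP//B3LYP-D3(BJ)/def2-SVP in the gas phase.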